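Here is the step as drawn: `Cc1ccc(N2COc3ccc(C(=O)/[CH:5]=[CH:9]/c4ccccc4Cl)cc3C2)cc1.o1[cH:6][cH:2][cH:3][cH:7]1>>Cc1ccc(N2COc3ccc(C(=O)[C@H:5]4[C@H:9](c5ccccc5Cl)[C@H:6]5O[C@@H:7]4[CH:3]=[CH:2]5)cc3C2)cc1`.

I start with the bonds. C9-C6 has to form. C5-C7 has to form. Each joins the alkene of the substrate to the furan. Nothing has to break outright. The bonds nearby must shift, though. C5-C9 turns into a single bond. C6-C2 becomes single, and so does C3-C7. C2-C3 rises to a double bond. In the product the furan oxygen bridges C6 and C7. I hold to that list and move on.

The reaction is a Diels-Alder reaction.

Now the neighbours. C5 carries the carbonyl group. C9 carries a benzene ring. The chlorine stands on the ring carbon next to the one joined to C9. The carbonyl carbon is bonded to a second benzene ring, and that ring is fused to a ring holding nitrogen and oxygen. A methylphenyl group sits on that nitrogen. On the other partner, C6 and C7 each stand next to the ring oxygen.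

C5 and C9 bear different groups. C6 and C7 are alike. Does that difference show in the new bonds? Which one is longer at the saddle point? Behind both energies and geometries stands the neural network potential OrbMol v2. The potential approximates ωB97M-V/def2-TZVPD. Energies and geometries both carry a correction from a small network trained on related steps at the potential's target DFT level.

I go to the optimised structure: C5-C7 in the transition state, 2.15 Å, is longer than C9-C6, 2.05 Å. For scale I set beside it a C9-C6 distance of 1.57 Å at the path's product end and a C5-C7 distance of 1.57 Å at the path's end.

A word on terms: bond orders (Wiberg) and charges come from GFN2-xTB. How much bond is there at the transition state? The new bonds carry a C9-C6 bond order of 0.40 in the transition structure and a C5-C7 bond order of 0.34. The old alkene bond stands at a C5-C9 bond order of 1.38. The furan ring shows a C6-C2 bond order of 1.28, a C3-C7 bond order of 1.30 and a C2-C3 bond order of 1.57.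

Which partner gives electrons? In the calculation, the furan has given up electron density at the transition state, and the substrate has taken up electron density at the transition state.

Now the height, and a note on it: numbers mean gas-phase electronic energy, measured from the complex of the two partners. This step costs a barrier that comes to 24.5 kcal/mol. One arrangement and conformer of the partners was followed, and a lower one may exist.

Where does the step finish? It closes with a -4.6 kcal/mol reaction energy between the minima at either end. The carbonyl group on the alkene lies away from the diene (exo), and the other approach is not told here.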